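In `CC[N+:9](=[CH2:3])[O-:2].CCN(C)[C:7]#[N:6]>>CCN(C)[C:7]1=[N:6][CH2:3][N:9](CC)[O:2]1`, an ethyl group sits on N9 of the nitrone, and a nitrogen bearing an ethyl and a methyl group sits on C7 of the nitrile. The step drawn here, read from left to right, is a 1,3-dipolar cycloaddition of a nitrone to a nitrile.

In the nitrone, `[CH2:3]=[N+:9]([O-:2])CC`, C3 is a methylene end: it bears two hydrogens and no other group, and its double bond runs to N9. N9 carries the formal positive charge and has three neighbours, namely C3, O2 and the methylene carbon of the ethyl group. O2 is joined by a single bond to N9, has no other neighbour and carries the formal negative charge. The two ends of the nitrone that react, C3 and O2, are therefore both bonded to N9, which stands between them.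

In the nitrile, `CCN(C)[C:7]#[N:6]`, C7 and N6 are joined by a triple bond. N6 is the terminal atom and bears no substituent. The other neighbour of C7 is the amine nitrogen, which holds no hydrogen, and neither C7 nor N6 carries a hydrogen of its own.

Two bonds form in this step, and they join the two molecules at both of their reacting ends: C3-N6 forms, and O2-C7 forms. C3-N9 drops to a single bond. N6-C7, a triple bond in the nitrile, drops to a double bond.

The product, `CC[N:9]1[CH2:3][N:6]=[C:7](N(C)CC)[O:2]1`, holds a new five-membered ring. The ethyl group stays on N9 and the amine nitrogen on C7, C3 is now a methylene group between two nitrogens, and every ring atom is drawn neutral.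

Geometries from B3LYP-D3(BJ)/def2-SVP; on them electronic energies in the gas phase, barriers from the separated molecules. The barrier of this step: 12.7 kcal/mol at B3LYP/def2-SVP; 5.8 kcal/mol at B3LYP-D3(BJ)/def2-SVP; the move, -6.9 kcal/mol. Eight of ten of the 36 steps of its class computed alike show a move between -7.4 kcal/mol and -5.7 kcal/mol, with a median of -6.6 kcal/mol: this step lies inside that span. A next step of this class computed alike: its barrier at B3LYP/def2-SVP plus the class's median, give or take 0.9 kcal/mol, is what to expect at B3LYP-D3(BJ)/def2-SVP: it held in eight of ten or more of these steps. For this step the sum is 6.1 kcal/mol and the barrier at B3LYP-D3(BJ)/def2-SVP 5.8 kcal/mol: 0.3 kcal/mol apart, within the allowance; taken as it is, the barrier at B3LYP/def2-SVP misses that at B3LYP-D3(BJ)/def2-SVP by 6.9 kcal/mol; this step is itself among the 36 steps counted.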